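Student: Which bonds change when `CC(C)C[C:8](=[CH2:6])[CH2:3][N+:2](C)(C)[O-:5]>>CC(C)C[C:8]([CH2:6][O:5][N:2](C)C)=[CH2:3]` is read from left to right?

Tutor: The bond to make is C6-O5, and the bond to break is C3-N2. As drawn, from left to right, this step is a [2,3]-Meisenheimer rearrangement of an allylic amine oxide. Start with the reactant, `[CH2:6]=[C:8](CC(C)C)[CH2:3][N+:2](C)(C)[O-:5]`. N2 carries two methyl groups and C3, and it bears a formal positive charge. O5 is bonded to N2 alone and bears a formal negative charge. C3 is a methylene group joined to C8. C8 carries an isobutyl group and is double-bonded to C6, a methylene end. Read along the chain of atoms O5, N2, C3, C8, C6: its two ends, O5 and C6, are the atoms that the new bond joins. In the product, `[CH2:3]=[C:8]([CH2:6][O:5][N:2](C)C)CC(C)C`, O5 links N2 to C6, and no atom bears a formal charge. N2 has the two methyl groups and O5 as its partners. C6-C8 drops to a single bond, and C8-C3 rises to a double bond. C3 is the methylene end of the product. Each barrier stands above the reactant at its lowest located minimum; all barriers rest on electronic energies from B3LYP-D3(BJ)/def2-SVP; the structures are the gas-phase ones throughout, and a solvent model is laid on them in single-point calculations. For this step a barrier of 19.5 kcal/mol in a conductor-like polarizable continuum model of acetonitrile stands beside one of 18.3 kcal/mol in the SMD (solvation model based on density) continuum model of acetonitrile: a change of -1.2 kcal/mol. Across the 89 steps counted in this class, the median of the shifts is -1.0 kcal/mol, and -1.5 kcal/mol to -0.8 kcal/mol is the span of eight in ten; this step belongs to those counted and lies within that span. As for a further step of this class, its barrier in the conductor-like model of acetonitrile less 1.0 kcal/mol stands for the one in the SMD model of acetonitrile; the margin that goes with the estimate is 0.5 kcal/mol, the span's greatest distance from the median; the margin speaks of the shift alone and leaves open whether either model is right. With this step's own numbers the rule reads 19.5 kcal/mol less 1.0 kcal/mol, or 18.5 kcal/mol, beside 18.3 kcal/mol computed in the SMD model of acetonitrile, a distance of 0.2 kcal/mol, inside the margin; with nothing taken off the gap would be 1.2 kcal/mol. On the same geometries the more reliable ωB97M-V/def2-TZVP puts this step's gas-phase barrier 10.3 kcal/mol higher than B3LYP-D3(BJ)/def2-SVP does.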